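Two substituted cyclopentadienes, `N#C[C:4]1=[CH:3][CH:9]=[CH:5]C1` and `C[C:4]1=[CH:3][CH:9]=[CH:5]C1`, each meet acetaldehyde, `C[CH:1]=[O:7]`, and differ in one group only. That group sits on C4, the ring carbon at one end of the two ring double bonds: a cyano group in one member, a methyl group in the other. C4 is itself a reacting atom: it gains a bond to the carbonyl oxygen O7. The opposite end, C5, carries only hydrogen and gains a bond to the carbonyl carbon C1. Two bonds form, C5-C1 and C4-O7. As drawn, C1-O7, C3-C4 and C5-C9 each drop to a single bond, and C9-C3 rises to a double bond. In both members the reacting atoms C4, C3, C9, C5, C1 and O7 form a ring of six atoms at an endo transition state.

From these structures the forecaster pictured negative character gathering on C4 at the transition state. It reasoned that a cyano group conjugated with C4 would spread that charge into its triple bond. A methyl group on C4 should destabilise that charge and offer no such conjugation. Its general donor effect might help the attack of C5 on C1 a little. The forecaster judged that the stabilisation by the cyano group would outweigh this help. The forecaster concluded that the cyano member would have the lower barrier and guessed the size of the gap.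

What follows is electronic energy at ωB97M-V/def2-TZVP on geometries from B3LYP-D3(BJ)/def2-SVP in the gas phase wherever nothing else is named, with each barrier counted from the separated molecules. The blind forecast that the cyano member would have the lower barrier does not hold: the barrier in electronic energy above the separated molecules at ωB97M-V/def2-TZVP//B3LYP-D3(BJ)/def2-SVP in the gas phase for the cyano member, 25.2 kcal/mol, is higher than that for the methyl member, 18.3 kcal/mol. On the size of the gap, the blind forecast of 3.0 kcal/mol for the gap by which the cyano member would lie below the other, both barriers taken in electronic energy above the separated molecules at ωB97M-V/def2-TZVP//B3LYP-D3(BJ)/def2-SVP in the gas phase, came out 9.9 kcal/mol too large. On going from the methyl group to the cyano group on C4, the barrier in electronic energy above the separated molecules at ωB97M-V/def2-TZVP//B3LYP-D3(BJ)/def2-SVP in the gas phase of the cyano member lies 6.9 kcal/mol above that of the methyl member.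

Now the transition states, bond by bond. Bond orders are Wiberg bond orders in the IAO basis, at B3LYP-D3(BJ)/def2-SVP. The forming bond at the carbon that bears the group is C4-O7, and its partner is C5-C1. The saddle points show 1.91 Å for C5-C1 and 2.06 Å for C4-O7 at the transition state of the cyano member, and 1.96 Å for C5-C1 and 2.09 Å for C4-O7 at the transition state of the methyl member. The two members are about the same in the C4-O7 distance, the share of its change in bond order that C5-C1 has made and the share of its change in bond order that C4-O7 has made, all at the transition state. The bond at the unsubstituted end is C5-C1. For this bond, C5-C1 at the transition state of the cyano member, 1.91 Å, is shorter than that bond at the transition state of the methyl member, 1.96 Å. For the order within each member, at the transition state of the cyano member, C4-O7 is less advanced than C5-C1, and at the transition state of the methyl member, C4-O7 is less advanced than C5-C1. Along the path, the transition state is central in both members.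

The products carry the varied group on the carbon bonded to oxygen: `C[C@@H]1O[C@]2(C#N)C=C[C@H]1C2` from the cyano member and `C[C@H]1O[C@@]2(C)C=C[C@@H]1C2` from the methyl member. At this end of the step, the reaction energy in electronic energy between the separate, relaxed molecules of the two sides at ωB97M-V/def2-TZVP//B3LYP-D3(BJ)/def2-SVP in the gas phase for the methyl member, -13.0 kcal/mol, is lower than that for the cyano member, -6.0 kcal/mol. Finally, the barrier in electronic energy above the separated molecules at B3LYP-D3(BJ)/def2-SVP in the gas phase for the methyl member, 15.0 kcal/mol, is lower than that for the cyano member, 22.3 kcal/mol.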